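`O=[N+]([O-])c1cccc([C:9]([S:6][CH2:4][CH:8]=[CH2:3])=[CH2:1])c1`

The ring in which the bonds change is made of six atoms: C1, C9, S6, C4, C8 and C3. The step is drawn as `O=[N+]([O-])c1cccc([C:9]([S:6][CH2:4][CH:8]=[CH2:3])=[CH2:1])c1>>O=[N+]([O-])c1cccc([C:9](=[S:6])[CH2:1][CH2:3][CH:8]=[CH2:4])c1`. As drawn, from left to right, this step is a Claisen-type [3,3]-sigmatropic rearrangement of an allyl vinyl or allyl aryl ether, sulfide or amine.

On the left the six atoms form an open chain: C1 is a terminal methylene double-bonded to C9, C9 is bonded to S6, S6 to the methylene C4, C4 to C8, and C8 is double-bonded to the terminal methylene C3. C9 also carries a benzene ring, and a nitro group stands meta to C9 on that ring, drawn with a formal positive charge on nitrogen and a formal negative charge on one oxygen. Ring and nitro group are drawn alike on both sides.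

On the right C1 and C3, the two ends of the chain, are joined: C1-C3 forms and S6-C4 breaks. C9-S6 rises to a double bond, and C4-C8 rises to a double bond. C1-C9 drops to a single bond, and C8-C3 drops to a single bond. S6 is now bonded to C9 alone, and C4 has become a terminal methylene.

Here the level is B3LYP-D3(BJ)/def2-SVP in the gas phase, energies are told in electronic energy and a barrier is measured from the minimum at the reactant end of the path, save where something else is named. In the same way, the bond orders are of Wiberg's kind, in the IAO basis. The atoms to look at on the climb are C1 and C3, with S6 and C4 beside them. Once 27% of the stretch of the path in which the bonds change lies behind, the electronic energy at B3LYP-D3(BJ)/def2-SVP in the gas phase has come to 13.6 kcal/mol above the minimum at the reactant end of the path; C1-C3 measures 2.38 Å (bond order 0.18), S6-C4 measures 2.07 Å (0.77).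

Where does the transition state lie? The transition state lies at 46% of the stretch of the path in which the bonds change.

How high is that point? The calculation gives an 18.4 kcal/mol barrier at B3LYP-D3(BJ)/def2-SVP in the gas phase, in electronic energy, above the minimum at the reactant end of the path. Beside it stands a 25.2 kcal/mol barrier at ωB97M-V/def2-TZVP//B3LYP-D3(BJ)/def2-SVP in the gas phase, in electronic energy, above the minimum at the reactant end of the path.

How far have the forming and breaking bonds come at the transition state? Early or late is judged here by the bond orders: on average the two forming and breaking bonds have come 47% of their way at the transition state (early under 40%, late over 60%), which makes it central; the place on the way, in per cent of the stretch, is a second measure. The path has a single stage. The shape of the transition state is a chair: its six ring atoms lie roughly as in the chair form of cyclohexane, and the boat form is absent.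

Then the look returns to C1-C3 and S6-C4. Once 99% of the stretch of the path in which the bonds change lies behind, the electronic energy at B3LYP-D3(BJ)/def2-SVP in the gas phase has come to 0.3 kcal/mol below the minimum at the reactant end of the path; C1-C3 measures 1.58 Å (bond order 0.93), S6-C4 measures 2.90 Å (0.06).

The point at 99% of that stretch is not the path's end: its energy stands 4.4 kcal/mol above the minimum at the product end of the path. The computed balance is a -4.7 kcal/mol reaction energy at B3LYP-D3(BJ)/def2-SVP in the gas phase, in electronic energy, between the minima at the two ends of the path.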